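Which bonds change in `c1cncc([C:8]#[C:1][CH2:2][O:3][CH:9]=[CH2:6])c1>>c1cncc([C:8]([CH2:6][CH:9]=[O:3])=[C:1]=[CH2:2])c1`, and what barrier does this step have?

At the saddle point the reacting atoms form a ring of six: C8, C1, C2, O3, C9 and C6. As drawn, from left to right, this step is a propargyl Claisen-type [3,3]-sigmatropic rearrangement to an allene.

The reactant is an ether, and its oxygen O3 links two carbon chains. On one side stands C9, a carbon bearing one hydrogen and double-bonded to C6, the terminal methylene carbon of a vinyl group. On the other side stands C2, a methylene carbon bonded to C1, and C1 is triply bonded to C8. C1 bears no hydrogen. C8 bears the pyridine ring, joined through a ring carbon that is separated from the ring nitrogen by one further carbon. C6 and C8 stand at the two ends of the chain of reacting atoms, and in the reactant they are linked only through C9, O3, C2 and C1.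

A new carbon-carbon bond, C6-C8, forms between those two ends. O3-C2 breaks, which leaves O3 bonded to C9 alone, and C9-O3 rises to a double bond. C6-C9 drops to a single bond. C2-C1 rises to a double bond, and C1-C8 goes from a triple bond to a double bond. No bond of the pyridine ring stands among those that change.

The product has two new groups: an allene, with C1 as the middle carbon between C8 and the terminal methylene carbon C2, and an aldehyde at C9. C8 now bears the pyridine ring and C6, a methylene carbon between C8 and C9.

Both barriers count from the reactant at its lowest located minimum, at B3LYP-D3(BJ)/def2-SVP in the gas phase, with geometries and harmonic frequencies of that level; in this class one molecule passes through the saddle point. Vibrations keep half a quantum each even at absolute zero: the zero-point energy; its change on the way to the saddle point goes into the barrier. The barrier goes from 29.5 kcal/mol in electronic energy to 27.6 kcal/mol with zero-point energy: by -1.9 kcal/mol. Over 177 counted reactions of the class: a median of -1.8 kcal/mol, -2.0 kcal/mol to -1.1 kcal/mol for four in five. Taking 1.8 kcal/mol off the electronic barrier of each of these reactions gave the one with zero-point energy to within 0.7 kcal/mol in at least four cases in five: the margin to keep. 29.5 kcal/mol less 1.8 kcal/mol leaves 27.7 kcal/mol; computed: 27.6 kcal/mol; the gap, 0.1 kcal/mol, lies inside the margin.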